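What could the forecaster see? It had the drawn structures, the bonds that change, the level and the medium, and no number of the calculation reached it.

What does the drawing itself say? The step is `c1cc[n:8]cc1.C1CC[CH:2]([Cl:3])CC1>>c1cc[n+:8]([CH:2]2CCCCC2)cc1.[Cl-:3]`. The step drawn here, read from left to right, is a Menshutkin-type alkylation of an azine at nitrogen by an alkyl halide. Partner A is `c1cc[n:8]cc1`, which bears N8, and partner B is `[Cl:3][CH:2]1CCCCC1`, which bears C2 and Cl3. Partner A is a six-membered ring with one nitrogen, N8, which bears no substituent. Partner B is a six-membered carbon ring in which C2 bears Cl3 and one hydrogen. N8-C2 forms and C2-Cl3 breaks. On the right-hand side N8 carries the cyclohexyl ring and a formal positive charge, and Cl3 stands alone as chloride with a formal negative charge.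

How high should the barrier be? The forecaster reasoned that partner A would be a moderate nucleophile and chloride a moderate leaving group. It argued that the two ring carbons on C2 would hinder the approach of N8 from the side opposite Cl3. The forecaster expected C2 to flatten toward a trigonal shape at the saddle point with some cost to the ring. The forecaster concluded with one figure for the climb.

How long should the two changing bonds be at the saddle point? The forecaster expected C2-Cl3 to be clearly stretched from its length in partner B. It reasoned that a neutral nucleophile would have to come close before the leaving group departs, and that N8-C2 would therefore be tight at the saddle point.

What should the transition state look like? The forecaster assumed that substitution at carbon by a neutral nucleophile would be fairly synchronous. It pictured a pentacoordinate carbon roughly midway in bond order. It concluded that the transition state would be central.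

The calculation now takes over. Energies are given in electronic energy at M06-2X/def2-TZVP//B3LYP-D3(BJ)/ma-def2-SVP (with p functions on hydrogen) in a conductor-like polarizable continuum model of acetonitrile, unless something else is named, and a barrier is counted from the separated molecules; the geometries were optimised in that medium too.

How high is the climb? The calculation gives a barrier of 25.0 kcal/mol in electronic energy above the separated molecules at M06-2X/def2-TZVP//B3LYP-D3(BJ)/ma-def2-SVP (with p functions on hydrogen) in a conductor-like polarizable continuum model of acetonitrile. The blind forecast of 30.0 kcal/mol for the barrier in electronic energy above the separated molecules at M06-2X/def2-TZVP//B3LYP-D3(BJ)/ma-def2-SVP (with p functions on hydrogen) in a conductor-like polarizable continuum model of acetonitrile was 5.0 kcal/mol too high.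

What does the step yield overall? The two sides of the equation differ by a -12.2 kcal/mol reaction energy in electronic energy between the separate, relaxed molecules of the two sides at M06-2X/def2-TZVP//B3LYP-D3(BJ)/ma-def2-SVP (with p functions on hydrogen) in a conductor-like polarizable continuum model of acetonitrile.

Now the bond that breaks. The optimised structures have C2-Cl3 at 1.87 Å at the reactant end of the path and C2-Cl3 at 2.59 Å at the transition state. The forecast of 2.40 Å for C2-Cl3 was 0.19 Å too short.

The bond that forms comes next. The computed path has N8-C2 at 1.50 Å at the product end of the path and N8-C2 at 2.35 Å at the transition state. The forecast of 2.20 Å for N8-C2 was 0.15 Å too short, which counts as a hit.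

How straight is the line through the reacting carbon? The saddle point has an angle N8-C2-Cl3 of 148° at the transition state.

What do the frontier orbitals of the partners look like? Partner A has the HOMO of partner A at -7.4 eV at B3LYP-D3(BJ)/ma-def2-SVP (with p functions on hydrogen) and the LUMO of partner A at -1.2 eV at B3LYP-D3(BJ)/ma-def2-SVP (with p functions on hydrogen). Partner B has the HOMO of partner B at -8.0 eV at B3LYP-D3(BJ)/ma-def2-SVP (with p functions on hydrogen) and the LUMO of partner B at 0.1 eV at B3LYP-D3(BJ)/ma-def2-SVP (with p functions on hydrogen). The gap from the HOMO of partner B to the LUMO of partner A at B3LYP-D3(BJ)/ma-def2-SVP (with p functions on hydrogen), 6.8 eV, is smaller than the gap from the HOMO of partner A to the LUMO of partner B at B3LYP-D3(BJ)/ma-def2-SVP (with p functions on hydrogen), 7.5 eV.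

Where has the charge gone by the saddle point? The bond orders are of Wiberg's kind, in the IAO basis and the charges are IAO charges, at B3LYP-D3(BJ)/ma-def2-SVP (with p functions on hydrogen). The chlorine shows a charge of -0.23 e on Cl3 at the reactant end of the path and a charge of -0.75 e on Cl3 at the transition state. The attacked carbon shows a charge of -0.04 e on C2 at the reactant end of the path and a charge of 0.15 e on C2 at the transition state. The ring nitrogen shows a charge of -0.32 e on N8 at the reactant end of the path and a charge of -0.23 e on N8 at the transition state. Partner A has given up 0.18 e of charge at the transition state, and partner B has taken up 0.18 e of charge at the transition state.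

How many stages does the path have? The path has a single stage.

How far have the two bonds come at the saddle point? The optimised structure has N8-C2 with a bond order of 0.23 at the transition state and C2-Cl3 with a bond order of 0.31. N8-C2 stands at 25% of its change in bond order, and C2-Cl3 stands at 67% of its change in bond order. At the transition state, N8-C2 is less advanced than C2-Cl3. Along the path C2-Cl3 changes before N8-C2. The computed path has a synchronicity of 0.55 at the transition state. The substitution is thus less synchronous than the forecaster assumed. On average the two forming and breaking bonds stand at 46% of their change in bond order at the transition state. The blind forecast that the transition state would be central holds: the saddle point is central.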